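`CO[C:7]([O:9][C@@H:6](C1CC1)[CH:5]=[CH2:3])=[CH2:1]`

Let us draw the ring of atoms in which the bonds change: C1, C7, O9, C6, C5, C3, and back to C1. At the saddle point these reacting atoms form a ring of six, and the optimised structure has it as a boat. The starting material is `CO[C:7]([O:9][C@@H:6](C1CC1)[CH:5]=[CH2:3])=[CH2:1]`. C7 carries a methoxy group, the methylene end C1 and the oxygen O9. O9 is tied to C6, which bears the cyclopropyl ring and the vinyl group made of C5 and C3.

Now we read the changes off the drawing. C1-C3 forms. O9-C6 breaks. C7-O9 rises to a double bond, and C6-C5 rises to a double bond as well. C1-C7 drops to a single bond, and C5-C3 drops to a single bond. What we get is `CO[C:7](=[O:9])[CH2:1][CH2:3]/[CH:5]=[CH:6]\C1CC1`, a methyl ester with two methylene groups between the carbonyl carbon and the new alkene, the cyclopropyl ring untouched at the alkene's end.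

The saddle point and the minima on both sides are optimised at B3LYP-D3(BJ)/def2-SVP; every other level we write down is a single point on those geometries. The questions on the board are these. How high is the barrier at the geometry's own level? What does each of the other levels make of the same step? And how far does each number stand from the first?

Our convention for the board is this: energies are given in electronic energy at B3LYP-D3(BJ)/def2-SVP in the gas phase, unless something else is named, and a barrier is counted from the reactant at its lowest located minimum.

For the step at the geometry's own level we write a 21.4 kcal/mol barrier in electronic energy above the reactant at its lowest located minimum at B3LYP-D3(BJ)/def2-SVP in the gas phase. We stay with this basis set and take away the correction term, and the entry is a 23.5 kcal/mol barrier in electronic energy above the reactant at its lowest located minimum at B3LYP/def2-SVP//B3LYP-D3(BJ)/def2-SVP in the gas phase. With the other small basis set the board shows a 22.1 kcal/mol barrier in electronic energy above the reactant at its lowest located minimum at B3LYP/6-31G(d)//B3LYP-D3(BJ)/def2-SVP in the gas phase. Then the three levels with the triple-zeta basis set, of which we start with a 19.3 kcal/mol barrier in electronic energy above the reactant at its lowest located minimum at B3LYP-D3(BJ)/def2-TZVP//B3LYP-D3(BJ)/def2-SVP in the gas phase. Next to it goes a 22.9 kcal/mol barrier in electronic energy above the reactant at its lowest located minimum at PBE0-D3(BJ)/def2-TZVP//B3LYP-D3(BJ)/def2-SVP in the gas phase. The remaining entry in this column is a 26.3 kcal/mol barrier in electronic energy above the reactant at its lowest located minimum at ωB97X-D/def2-TZVP//B3LYP-D3(BJ)/def2-SVP in the gas phase.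

The reaction energies get a column of their own. At the geometry's own level the calculation finds a reaction energy of -36.8 kcal/mol in electronic energy between the separate, relaxed molecules of the two sides at B3LYP-D3(BJ)/def2-SVP in the gas phase. Beside it we note a reaction energy of -36.0 kcal/mol in electronic energy between the separate, relaxed molecules of the two sides at B3LYP/def2-SVP//B3LYP-D3(BJ)/def2-SVP in the gas phase and a reaction energy of -37.4 kcal/mol in electronic energy between the separate, relaxed molecules of the two sides at B3LYP/6-31G(d)//B3LYP-D3(BJ)/def2-SVP in the gas phase. For the triple-zeta levels we have a reaction energy of -37.1 kcal/mol in electronic energy between the separate, relaxed molecules of the two sides at B3LYP-D3(BJ)/def2-TZVP//B3LYP-D3(BJ)/def2-SVP in the gas phase, a reaction energy of -38.4 kcal/mol in electronic energy between the separate, relaxed molecules of the two sides at PBE0-D3(BJ)/def2-TZVP//B3LYP-D3(BJ)/def2-SVP in the gas phase and a reaction energy of -38.7 kcal/mol in electronic energy between the separate, relaxed molecules of the two sides at ωB97X-D/def2-TZVP//B3LYP-D3(BJ)/def2-SVP in the gas phase.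

Now the shifts of the barrier, in the same order of levels. In electronic energy in the gas phase, the change from B3LYP-D3(BJ)/def2-SVP to B3LYP/def2-SVP//B3LYP-D3(BJ)/def2-SVP raises the barrier, counted from the reactant at its lowest located minimum, by 2.1 kcal/mol. In electronic energy in the gas phase, the change from B3LYP-D3(BJ)/def2-SVP to B3LYP/6-31G(d)//B3LYP-D3(BJ)/def2-SVP moves the barrier, counted from the reactant at its lowest located minimum, by 0.7 kcal/mol, which counts as about the same. In electronic energy in the gas phase, the change from B3LYP-D3(BJ)/def2-SVP to B3LYP-D3(BJ)/def2-TZVP//B3LYP-D3(BJ)/def2-SVP lowers the barrier, counted from the reactant at its lowest located minimum, by 2.1 kcal/mol. In electronic energy in the gas phase, the change from B3LYP-D3(BJ)/def2-SVP to PBE0-D3(BJ)/def2-TZVP//B3LYP-D3(BJ)/def2-SVP raises the barrier, counted from the reactant at its lowest located minimum, by 1.5 kcal/mol. In electronic energy in the gas phase, the change from B3LYP-D3(BJ)/def2-SVP to ωB97X-D/def2-TZVP//B3LYP-D3(BJ)/def2-SVP raises the barrier, counted from the reactant at its lowest located minimum, by 4.8 kcal/mol.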